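Question: for the fragmentation `C[CH:7](C)[CH:4](N)[CH:2]=O>>C[C:7](C)=[CH:4]N.O=[CH2:2]`, how high is the barrier of this one step at each of the levels applied to it?

Answer. Begin with the drawn reactant `C[CH:7](C)[CH:4](N)[CH:2]=O`. C7 carries two methyl groups and the hydrogen H7. Its neighbour C4 carries the amino group, one hydrogen and the aldehyde carbon C2, which is double-bonded to oxygen and holds a hydrogen of its own. The products are `C[C:7](C)=[CH:4]N` and `O=[CH2:2]`. Reading one side against the other gives the bonds that change. C4-C2 breaks, and this sets the aldehyde carbon free of the chain. C7-H7 breaks and C2-H7 forms, so the hydrogen passes from the carbon with the two methyl groups to the departing carbonyl carbon, which ends as formaldehyde. C4-C7 rises to a double bond, and the amino group stays on C4 at one end of that new double bond. At the saddle point the reacting atoms C2, C4, C7 and H7 form a ring of four atoms.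

The saddle point and the minima on both sides of it were optimised at B3LYP-D3(BJ)/def2-SVP in the gas phase. The other levels are single points on those structures. What is open, then, is this. How high is the barrier at the geometry's own level? What do the other two levels give for the same structures? How does the reaction energy stand at each? What does the dispersion term contribute to the barrier?

A convention comes before any energy: unless something else is named, an energy here is an electronic energy at B3LYP-D3(BJ)/def2-SVP in the gas phase, and a barrier is counted from the minimum at the reactant end of the path.

Barriers. Starting from `CC(C)C(N)C=O`, keeping the structures of the saddle point and of the minima on both sides as B3LYP-D3(BJ)/def2-SVP gave them, the barrier in electronic energy above the minimum at the reactant end of the path in the gas phase is 64.3 kcal/mol at B3LYP-D3(BJ)/def2-SVP, 64.5 kcal/mol at B3LYP/def2-SVP and 66.9 kcal/mol at ωB97M-V/def2-TZVP.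

Reaction energies. For the geometry's own level the calculation finds an 18.9 kcal/mol reaction energy in electronic energy between the minima at the two ends of the path at B3LYP-D3(BJ)/def2-SVP in the gas phase. The single point with the dispersion term left out yields an 18.7 kcal/mol reaction energy in electronic energy between the minima at the two ends of the path at B3LYP/def2-SVP//B3LYP-D3(BJ)/def2-SVP in the gas phase. The third level has a 22.0 kcal/mol reaction energy in electronic energy between the minima at the two ends of the path at ωB97M-V/def2-TZVP//B3LYP-D3(BJ)/def2-SVP in the gas phase.

Shifts against the geometry's own level, in the same order. As for the dispersion term, at B3LYP-D3(BJ)/def2-SVP, in electronic energy, the D3(BJ) dispersion term moves the barrier, counted from the minimum at the reactant end of the path, by 0.2 kcal/mol, which counts as about the same. As for the third level, in electronic energy in the gas phase, the change from B3LYP-D3(BJ)/def2-SVP to ωB97M-V/def2-TZVP//B3LYP-D3(BJ)/def2-SVP raises the barrier, counted from the minimum at the reactant end of the path, by 2.5 kcal/mol.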